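Student: When a paper quotes a barrier for this cycloaddition, how far does that number depend on the level at which it was obtained?

Tutor: Let us start with the molecules as drawn. In `C[C:2]#[N+:7][O-:1]` the carbon C2 carries a methyl group and is triply bonded to N7, which bears a formal positive charge; O1, with a formal negative charge, sits at the end of the chain. In `CC[C:9]#[C:6]C(=O)OC` the triple bond runs between C9 and C6. C9 carries an ethyl group, and C6 carries the methyl ester group. The product `CC[c:9]1[o:1][n:7][c:2](C)[c:6]1C(=O)OC` is a five-membered ring with one oxygen and one nitrogen next to each other. To get there, two new bonds are needed: C2-C6 forms, and O1-C9 forms. The methyl-bearing carbon thus ends up beside the ester-bearing carbon, and the oxygen beside the ethyl-bearing carbon. At the saddle point the reacting atoms O1, N7, C2, C6 and C9 form a ring of five atoms.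

The saddle point and the minima on both sides were optimised at B3LYP-D3(BJ)/def2-SVP, and every other level is a single point on those structures. That leaves two questions. How high is the barrier at each level? And how does each of those values stand against that of the geometry's own level?

One convention comes ahead of any energy: barriers are counted from the separated molecules; unless something else is named they are given in electronic energy, in the gas phase, at B3LYP-D3(BJ)/def2-SVP.

Now the barriers, one level after another: keeping the structures of the saddle point and of the minima on both sides as B3LYP-D3(BJ)/def2-SVP gave them, the barrier in electronic energy above the separated molecules in the gas phase is 7.4 kcal/mol at B3LYP-D3(BJ)/def2-SVP, 14.0 kcal/mol at B3LYP/def2-SVP, 6.0 kcal/mol at B3LYP-D3(BJ)/6-31G(d), 7.6 kcal/mol at PBE0-D3(BJ)/def2-SVP, 10.0 kcal/mol at PBE0-D3(BJ)/def2-TZVP and 12.7 kcal/mol at ωB97X-D/6-311+G(d,p).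

The reaction energies deserve a look of their own. For the geometry's own level the result is a reaction energy of -88.3 kcal/mol in electronic energy between the separate, relaxed molecules of the two sides at B3LYP-D3(BJ)/def2-SVP in the gas phase. With the other basis set named above, the same functional yields a reaction energy of -91.7 kcal/mol in electronic energy between the separate, relaxed molecules of the two sides at B3LYP-D3(BJ)/6-31G(d)//B3LYP-D3(BJ)/def2-SVP in the gas phase. The range-separated level has a reaction energy of -88.4 kcal/mol in electronic energy between the separate, relaxed molecules of the two sides at ωB97X-D/6-311+G(d,p)//B3LYP-D3(BJ)/def2-SVP in the gas phase.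

What does the dispersion term do here? In the calculation, at B3LYP-D3(BJ)/def2-SVP, in electronic energy, the D3(BJ) dispersion term lowers the barrier, counted from the separated molecules, by 6.6 kcal/mol.

Then the shifts against the geometry's own level, in the same order. To begin, going from B3LYP-D3(BJ)/def2-SVP to B3LYP-D3(BJ)/6-31G(d)//B3LYP-D3(BJ)/def2-SVP, in electronic energy in the gas phase, lowers the barrier, counted from the separated molecules, by 1.4 kcal/mol. Next, going from B3LYP-D3(BJ)/def2-SVP to PBE0-D3(BJ)/def2-SVP//B3LYP-D3(BJ)/def2-SVP, in electronic energy in the gas phase, moves the barrier, counted from the separated molecules, by 0.2 kcal/mol, which counts as about the same. With the triple-zeta basis set, going from B3LYP-D3(BJ)/def2-SVP to PBE0-D3(BJ)/def2-TZVP//B3LYP-D3(BJ)/def2-SVP, in electronic energy in the gas phase, raises the barrier, counted from the separated molecules, by 2.6 kcal/mol. Finally, going from B3LYP-D3(BJ)/def2-SVP to ωB97X-D/6-311+G(d,p)//B3LYP-D3(BJ)/def2-SVP, in electronic energy in the gas phase, raises the barrier, counted from the separated molecules, by 5.3 kcal/mol.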